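Can you walk me through this step and tell me what to keep in mind about its barrier?

Look at the groups around the reacting atoms in the drawing: `C[C:2](CC1CCC1)=[O+:1][BH3-:4]>>C[C@H:2](CC1CCC1)[O:1][BH2:4]`.

The step drawn here, read from left to right, is a hydride shift from boron to carbon in the Lewis adduct of a borane and a carbonyl compound.

In the reactant, C2 carries a methyl group and a methylene group that leads to a cyclobutane ring, and a double bond joins it to O1. O1 bears a formal positive charge and a bond to B4, which bears a formal negative charge and three hydrogens, H4 among them. H4 passes from B4 to C2: the B4-H4 bond breaks and the H4-C2 bond forms. C2-O1 drops to a single bond. In the product, C2 has four different substituents and is drawn with a defined configuration, B4 holds two hydrogens, and neither O1 nor B4 has a formal charge.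

The zero of every barrier is the reactant at its lowest located minimum; every barrier here is an electronic energy at B3LYP-D3(BJ)/def2-SVP; a solvent model enters by single points alone, on the geometries optimised in the gas phase.

For this step the calculation gives a barrier of 17.0 kcal/mol in the gas phase and of 18.3 kcal/mol in a conductor-like polarizable continuum model of toluene; that makes a shift of +1.3 kcal/mol.

In the class as counted, 257 steps, the median shift of the barrier is +1.5 kcal/mol; eight of ten lie between +1.1 kcal/mol and +1.9 kcal/mol; this step, itself counted, lies within that span.

As for a further step of this class, its barrier in the gas phase plus 1.5 kcal/mol stands for the one in the conductor-like model of toluene, in most cases within 0.4 kcal/mol (so far does the span reach from its median); the margin takes up the spread of the shift: how near a continuum model comes to a real solvent is another matter.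

This step's barrier by the rule is 17.0 kcal/mol plus 1.5 kcal/mol, which is 18.5 kcal/mol; the barrier computed in the conductor-like model of toluene is 18.3 kcal/mol, a distance of 0.2 kcal/mol, inside the margin; without the 1.5 kcal/mol of the rule the gap is 1.3 kcal/mol.

How often such an estimate holds was counted on some computed cases of the class; for further cases it may hold less often.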